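`CC(=O)[C:5]#[N+:8][O-:3].CC[C:9]#[C:4]C(=O)OC`

How far along its path does the saddle point of this step lie, and does the step go with the others of its class?

Good question, and we start from the ring of atoms in which the bonds change. At the saddle point the reacting atoms form a ring of five: C5, N8, O3, C4 and C9. These atoms come from two molecules, and the reaction as drawn is `CC(=O)[C:5]#[N+:8][O-:3].CC[C:9]#[C:4]C(=O)OC>>CC[c:9]1[c:5](C(C)=O)[n:8][o:3][c:4]1C(=O)OC`. As drawn, from left to right, this step is a 1,3-dipolar cycloaddition of a nitrile oxide to an alkyne.

Let us read each molecule in turn. The one on the left, `CC(=O)[C:5]#[N+:8][O-:3]`, is the nitrile oxide. Its reacting chain runs C5, N8, O3: C5 is triple-bonded to N8, N8 carries the positive formal charge, and O3, at the end of the chain, carries the negative one. C5 has one substituent, an acetyl group, so the carbonyl carbon of that group stands directly beside the reacting carbon. The one on the right, `CC[C:9]#[C:4]C(=O)OC`, is the alkyne. Its triple bond lies between C9 and C4. C9 bears an ethyl group, and C4 bears a methyl ester group, attached through the carbonyl carbon of the ester. None of the five reacting atoms carries a hydrogen.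

Now the bonds. Two bonds form: C5-C9 joins the carbon with the acetyl group to the carbon with the ethyl group, and O3-C4 joins the end oxygen to the carbon with the ester group. No drawn bond breaks outright. C5-N8 and C9-C4 are drawn triple in the reactants and stand as ring bonds in the product, and N8-O3 links the same two atoms at both ends of the step.

The product, `CC[c:9]1[c:5](C(C)=O)[n:8][o:3][c:4]1C(=O)OC`, holds these atoms in one closed ring, in the sequence C5, N8, O3, C4, C9. On that ring the acetyl group on C5 and the ethyl group on C9 are neighbours, the ester group on C4 stands between O3 and the ethyl-bearing C9, and N8 and O3 carry no substituent.

Counted from the complex of the two partners, the energies are electronic, at B3LYP-D3(BJ)/def2-SVP in the gas phase; how far a bond has come is measured by the share made of its change in Wiberg bond order from end to end of the path. This step's barrier is 19.1 kcal/mol and its reaction energy -74.1 kcal/mol. The saddle point in numbers: C5-C9 2.21 Å (bond order 0.27) and O3-C4 2.43 Å (bond order 0.15). At the saddle point the two forming bonds have come 18% of their way on the mean; its class, 118 steps computed alike, has a median of 18%, with eight of ten from 16% to 20%: this step lies inside that span. These steps split at their median reaction energy, -76.2 kcal/mol: the more downhill half has its saddle points at a median of 17%, the other half at 19%: in this class the bonds have come less far at the saddle points of the more downhill steps; this step is of the less downhill half. Three classes computed alike, in the order of their median reaction energies, each with that median and with the median of how far the bonds have come at its saddle points: this step's own class, 118 steps: -76.2 kcal/mol, 18%; 37 steps of the kind a transfer of two hydrogens from formic acid to an imine, drawn as one step: -17.3 kcal/mol, 50%; 152 steps of the kind a [1,5]-sigmatropic shift of a silyl group around a cyclopentadiene ring: +1.4 kcal/mol, 51%. Eight of ten or more of the steps of this step's class keep within 2 points of its median; allow for as much on a next step of the class; less far the more downhill that next step is.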